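In `Fc1ccc(-c2cc[n:1]cc2)cc1.C[C:9](=[O:4])[O:5][OH:8]>>Fc1ccc(-c2cc[n+:1]([O-:8])cc2)cc1.C[C:9]([OH:4])=[O:5]`, the bonds to be made are N1-O8 and H8-O4, and the bonds to be broken are O8-H8 and O8-O5. As drawn, from left to right, this step is an oxidation of a pyridine at nitrogen to its N-oxide by a peracid. The pyridine `Fc1ccc(-c2cc[n:1]cc2)cc1` is a six-membered ring of five carbons and the nitrogen N1. N1 is bonded to two ring carbons and carries neither hydrogen nor charge. The ring carbon opposite N1 bears a benzene ring, and that benzene ring carries a fluorine atom at the position opposite its link to the pyridine. The peracid `C[C:9](=[O:4])[O:5][OH:8]` is built on a methyl group attached to the carbonyl carbon C9. C9 carries a double bond to O4 and a single bond to O5. O5 is joined to O8, and O8 bears H8. O8 is the oxygen that N1 receives, and it reaches N1 carrying neither O5 nor H8. H8 passes to O4, the carbonyl oxygen of the same molecule. At C9, C9-O4 drops to a single bond and O5-C9 rises to a double bond. The new N1-O8 bond gives `Fc1ccc(-c2cc[n+:1]([O-:8])cc2)cc1`: N1 now has three bonded neighbours and a formal positive charge, and O8, bonded to N1 alone, a formal negative charge. The second product, the carboxylic acid `C[C:9]([OH:4])=[O:5]`, has the former H8 on O4 and O5 as its carbonyl oxygen. Geometries from B3LYP-D3(BJ)/def2-SVP; on them electronic energies in the gas phase, barriers from the separated molecules. At B3LYP-D3(BJ)/def2-SVP this step's barrier is 12.2 kcal/mol, at B3LYP-D3(BJ)/def2-TZVP 13.5 kcal/mol: a move by +1.3 kcal/mol. Its class, 58 steps computed alike, has a median of +1.5 kcal/mol for that change, with eight of ten from +1.1 kcal/mol to +3.0 kcal/mol: this step lies inside that span. For a next step computed alike expect the barrier at B3LYP-D3(BJ)/def2-TZVP within 1.5 kcal/mol of its barrier at B3LYP-D3(BJ)/def2-SVP plus the class's median: for eight of ten or more of the counted steps the allowance was enough. Before anything is added, this step's two barriers stand 1.3 kcal/mol apart; the sum comes to 13.7 kcal/mol with the median, 0.2 kcal/mol away: within the allowance. This step is itself among the 58 steps counted.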